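Student: What is bonded to what on each side of this step, and which bonds change?

Tutor: Start with the drawing, `COC(OC)[N+:9]([BH-:6](C)C)=[CH2:3]>>COC(OC)[N:9]([B:6](C)C)[CH3:3]`. On the left, C3 is a methylene end with two hydrogens of its own, double-bonded to N9. N9 carries a positive formal charge and has two further partners: B6 and a carbon that bears two methoxy groups and one hydrogen. B6 carries a negative formal charge and holds two methyl groups and H6, the one hydrogen on boron.

The step drawn here, read from left to right, is a hydride shift from boron to carbon in the Lewis adduct of a borane and an imine. The step starts from the Lewis adduct of the borane and the imine, and the B-N bond stays; the saddle point and the path are computed here for that adduct alone, in the gas phase.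

Now read the right-hand side. The product is a neutral molecule, with no formal charge on N9 or on B6. One new bond stands there, H6-C3, and one is gone, B6-H6. C3 carries three hydrogens on this side, the former H6 among them, as a methyl group on N9, and C3-N9 drops to a single bond. B6 has four bonds on the left and three on the right: one to each methyl group and one to N9.

The two levels differ in how the energy is computed, not in the structures: the geometries are those of B3LYP-D3(BJ)/def2-SVP; the comparison is of electronic energies in the gas phase; a reaction energy is the difference between the reactant and the product, each at its lowest located minimum.

At B3LYP-D3(BJ)/def2-SVP this step's reaction energy is -38.3 kcal/mol; at B3LYP-D3(BJ)/def2-TZVP it is -36.9 kcal/mol; the shift is +1.4 kcal/mol.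

Among the 108 steps counted for this class, the median shift is +1.3 kcal/mol and eight of ten fall between +0.9 kcal/mol and +1.6 kcal/mol; this step, one of those counted, lies inside that span.

For a further step of this class, the class's rule gives that step's reaction energy at B3LYP-D3(BJ)/def2-TZVP as the one at B3LYP-D3(BJ)/def2-SVP plus 1.3 kcal/mol, allowing 0.4 kcal/mol (how far that span reaches from its median); it is the shift's spread that the margin measures: how near either level comes to the true value is another matter.

On this step: -38.3 kcal/mol plus 1.3 kcal/mol gives -37.0 kcal/mol; the calculation at B3LYP-D3(BJ)/def2-TZVP has -36.9 kcal/mol; the difference, 0.1 kcal/mol, is inside the margin; taken over unchanged, the value at B3LYP-D3(BJ)/def2-SVP would lie 1.4 kcal/mol from the one at B3LYP-D3(BJ)/def2-TZVP.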